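I begin with the bonds in `C[C:3]1=[CH:5][S:6][C@H:8]1c1ccccn1>>C/[C:3]([CH:5]=[S:6])=[CH:8]\c1ccccn1`. S6-C8 breaks. S6-C5 rises to a double bond. C3-C8 rises to a double bond. C5-C3 drops to a single bond. The ring of the reactant has four atoms, one of them sulfur, and it opens. The methyl group stands on C3 and the pyridyl group on C8. The step drawn here, read from left to right, is a four-electron ring opening of a 2H-thiete.

That leaves me one saddle point, and I want its height. Which kind of energy do I quote it in? What do other levels give on the same geometries? What does a continuum medium do to the number? I fix one setting before I touch any of this. The setting, unless another is named: electronic energy, ωB97M-V/def2-TZVP//B3LYP-D3(BJ)/def2-SVP, the gas phase, with a barrier measured from the reactant at its lowest located minimum. The climb from `CC1=CS[C@H]1c1ccccn1` to the saddle point comes out as a 27.7 kcal/mol barrier at ωB97M-V/def2-TZVP//B3LYP-D3(BJ)/def2-SVP in the gas phase, in electronic energy, above the reactant at its lowest located minimum.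

Now I walk through the kinds of energy, one at a time. Zero-point energy comes in next, and I write down a 26.8 kcal/mol barrier at ωB97M-V/def2-TZVP//B3LYP-D3(BJ)/def2-SVP in the gas phase, in electronic energy with zero-point energy, above the reactant at its lowest located minimum. Enthalpy is my next stop, with a 26.7 kcal/mol barrier at ωB97M-V/def2-TZVP//B3LYP-D3(BJ)/def2-SVP in the gas phase, in enthalpy, above the reactant at its lowest located minimum. Free energy is the stop after that, and there I have a 27.0 kcal/mol barrier at ωB97M-V/def2-TZVP//B3LYP-D3(BJ)/def2-SVP in the gas phase, in free energy (harmonic, 1 atm), above the reactant at its lowest located minimum. The standard state of a free energy names the concentration or pressure at which each species is counted. Switching that standard state, I get a 27.0 kcal/mol barrier at ωB97M-V/def2-TZVP//B3LYP-D3(BJ)/def2-SVP in the gas phase, in free energy (harmonic, 1 M), above the reactant at its lowest located minimum. With the low modes treated after Grimme, I reach a 26.9 kcal/mol barrier at ωB97M-V/def2-TZVP//B3LYP-D3(BJ)/def2-SVP in the gas phase, in free energy (low modes after Grimme, 1 atm), above the reactant at its lowest located minimum. The other standard state brings a 26.9 kcal/mol barrier at ωB97M-V/def2-TZVP//B3LYP-D3(BJ)/def2-SVP in the gas phase, in free energy (low modes after Grimme, 1 M), above the reactant at its lowest located minimum. I repeat one swap at the level of the geometry. There, at B3LYP-D3(BJ)/def2-SVP in the gas phase, free energy (harmonic, 1 atm) in place of electronic energy moves the barrier, counted from the reactant at its lowest located minimum, by 0.7 kcal/mol: the two values count as about the same.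

Next I hold the structures still and change the method. In the calculation, one set of structures, the saddle point and the minima on both sides as optimised at B3LYP-D3(BJ)/def2-SVP, gives a barrier in electronic energy above the reactant at its lowest located minimum in the gas phase of 19.7 kcal/mol at B3LYP-D3(BJ)/def2-SVP, 27.0 kcal/mol at M06-2X/def2-TZVP, 24.0 kcal/mol at PBE0-D3(BJ)/def2-SVP and 27.7 kcal/mol at ωB97M-V/def2-TZVP. Two shifts go with that line. With B3LYP-D3(BJ)/def2-SVP as the reference, M06-2X/def2-TZVP//B3LYP-D3(BJ)/def2-SVP gives a barrier, counted from the reactant at its lowest located minimum, that is 7.3 kcal/mol higher, in electronic energy in the gas phase. The other one I note as well: with B3LYP-D3(BJ)/def2-SVP as the reference, PBE0-D3(BJ)/def2-SVP//B3LYP-D3(BJ)/def2-SVP gives a barrier, counted from the reactant at its lowest located minimum, that is 4.3 kcal/mol higher, in electronic energy in the gas phase.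

Continuum media come at the end of my list, and I take them one by one. The barrier, counted from the reactant at its lowest located minimum, falls by 1.7 kcal/mol on the way from the gas phase into a conductor-like polarizable continuum model of acetonitrile, at B3LYP-D3(BJ)/def2-SVP, in electronic energy. With the second model, the barrier, counted from the reactant at its lowest located minimum, falls by 2.2 kcal/mol on the way from the gas phase into the SMD (solvation model based on density) continuum model of acetonitrile, at B3LYP-D3(BJ)/def2-SVP, in electronic energy. I switch to the other medium. Here, the barrier, counted from the reactant at its lowest located minimum, moves by 0.8 kcal/mol on the way from the gas phase into a conductor-like polarizable continuum model of toluene, at B3LYP-D3(BJ)/def2-SVP, in electronic energy: the two values count as about the same. With its second model, the barrier, counted from the reactant at its lowest located minimum, falls by 1.4 kcal/mol on the way from the gas phase into the SMD (solvation model based on density) continuum model of toluene, at B3LYP-D3(BJ)/def2-SVP, in electronic energy.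

Where does the step lead? The path closes with a reaction energy of -9.8 kcal/mol at B3LYP-D3(BJ)/def2-SVP in the gas phase, in electronic energy, between the minima at the two ends of the path. The step has a reaction energy of -1.8 kcal/mol at ωB97M-V/def2-TZVP//B3LYP-D3(BJ)/def2-SVP in the gas phase, in electronic energy, between the minima at the two ends of the path.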